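`C[C:10]1=[CH:1][CH2:6][S:8](=O)(=O)[CH2:5][CH:7]=[C:3]1C(F)(F)F>>C/[C:10]([CH:1]=[CH2:6])=[C:3](\C(F)(F)F)[CH:7]=[CH2:5].O=[S:8]=O`

`C[C:10]1=[CH:1][CH2:6][S:8](=O)(=O)[CH2:5][CH:7]=[C:3]1C(F)F>>C/[C:10]([CH:1]=[CH2:6])=[C:3](\C(F)F)[CH:7]=[CH2:5].O=[S:8]=O`

The two reactions shown share their class: either one, taken from left to right as drawn, is a cheletropic loss of sulfur dioxide from a 2,7-dihydrothiepine 1,1-dioxide to a hexa-1,3,5-triene whose middle double bond is cis along the chain.

Both reactions throw out the same small molecule, sulfur dioxide, from the same ring skeleton. The left-hand side of the trifluoromethyl member and of the difluoromethyl member is one molecule, a seven-membered ring holding a sulfur that carries two oxygens. The right-hand side of each is two molecules: an open chain of six carbons with three double bonds, plus sulfur dioxide. Going by the drawing, the bonds C6-S8 and C5-S8 are gone on the right, and S8 stands apart with its two oxygens. Each of C6-C1, C10-C3 and C7-C5 rises to a double bond. C1-C10 and C3-C7 each drop to a single bond. One group is changed between the members: the trifluoromethyl member has three fluorines on the carbon attached to C3, and the difluoromethyl member has two fluorines and a hydrogen on that carbon. On both sides of each reaction this group sits on C3, an atom whose bonds change. On the left, C3 holds no bond to S8: C7 and C5 stand between them.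

What is compared throughout is the electronic reaction energy at B3LYP-D3(BJ)/def2-SVP; for both members the reaction energy is taken between the separate, relaxed molecules of the two sides, right-hand side less left-hand side; reactants and products keep their gas-phase structures, and the solvent model is applied to these in a single-point calculation; lower means further towards the negative; at 1.0 kcal/mol or less apart, two reaction energies are too close to call.

For the reaction energy in the gas phase the calculation returns 19.4 kcal/mol for the trifluoromethyl member and 18.0 kcal/mol for the difluoromethyl member; the difference comes to 1.4 kcal/mol, and the lower value belongs to the difluoromethyl member.

In a conductor-like polarizable continuum model of toluene, 21.0 kcal/mol is computed as the reaction energy of the trifluoromethyl member, 19.6 kcal/mol as that of the difluoromethyl member; the difluoromethyl member's reaction energy is the lower of the two, by 1.4 kcal/mol.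

The difference, the difluoromethyl member's reaction energy less the trifluoromethyl member's, is itself a reaction energy: that of a formal exchange, the difluoromethyl member's reaction run forwards and the trifluoromethyl member's run backwards.

Putting the conductor-like model of toluene in place of the gas phase shifts the trifluoromethyl member's reaction energy by +1.6 kcal/mol and the difluoromethyl member's by +1.6 kcal/mol: the difference stays at -1.4 kcal/mol, the same to the tenth.

For this class the count runs over 128 pairs, which draw on 92 reactions: a reaction energy shifts by 1.6 kcal/mol in the median, a difference by 0.2 kcal/mol (sizes only); eight in ten differences change by 0.4 kcal/mol at most; a lower member is named in the gas phase in 82 pairs; in the conductor-like model of toluene that member stays lower in 75, gives way in none, and the call is too close in 7; that count includes this pair.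

For a pair of the class that was not counted, estimate the difference in the conductor-like model of toluene by the one in the gas phase; eight times out of ten the two lie within 0.4 kcal/mol; the ranking is kept in 75 of 82 ranked pairs; one reaction energy alone shifts by 1.6 kcal/mol in the median, at least double the 0.2 kcal/mol of a difference; what is measured is the change of medium, not the error of the continuum model.

In this pair the difference is the same to the tenth at both settings, within the rule's 0.4 kcal/mol; the difluoromethyl member stays the lower member, in the gas phase and in the conductor-like model of toluene.

How often such an estimate holds was counted on some computed cases of the class; for further cases it may hold less often.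

On the same geometries the more reliable ωB97M-V/def2-TZVP gives gas-phase reaction energies of +27.3 kcal/mol for the trifluoromethyl member and +26.3 kcal/mol for the difluoromethyl member.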